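`Br[C:5]([CH:7]=[CH2:4])=[CH2:1].O=C/[CH:3]=[CH:9]/Cl`

Six carbon atoms, C1, C5, C7, C4, C3 and C9, form the ring of reacting atoms at the saddle point of this cycloaddition. Four of them belong to the diene `C=CC(=C)Br`, written with labels as `Br[C:5]([CH:7]=[CH2:4])=[CH2:1]`. In it C5 carries the bromine atom, C1 and C4 are the two methylene ends, and C7 lies between C5 and C4. The other two belong to the dienophile `O=C/C=C/Cl`, with labels `O=C/[CH:3]=[CH:9]/Cl`, where C3 bears the aldehyde group and C9 the chlorine atom. The whole step reads `Br[C:5]([CH:7]=[CH2:4])=[CH2:1].O=C/[CH:3]=[CH:9]/Cl>>O=C[C@@H:3]1[CH2:4][CH:7]=[C:5](Br)[CH2:1][C@H:9]1Cl`.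

The drawn structures show what has to happen. Two bonds form: C4-C3 closes between one methylene end and the carbon next to the aldehyde group, and C1-C9 closes between the other methylene end and the chlorinated carbon. C4-C7, C5-C1 and C3-C9 each drop to a single bond, while C7-C5 rises to a double bond. The product `O=C[C@@H]1CC=C(Br)C[C@H]1Cl` is a cyclohexene that keeps bromine on its double bond and holds the aldehyde group and chlorine on neighbouring ring carbons. The diene reacts in its s-cis form, and the saddle point treated is the exo one.

The saddle point and the minima on both sides were optimised at B3LYP-D3(BJ)/def2-SVP; the other levels are single points on those structures. How high is the barrier at the level of the geometries? What does each of the other levels do to that number?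

An energy needs a convention, and it is this: barriers are counted from the separated molecules; unless something else is named they are given in electronic energy, in the gas phase, at B3LYP-D3(BJ)/def2-SVP. The shifts come before the barriers themselves. With the basis set kept, going from B3LYP-D3(BJ)/def2-SVP to ωB97X-D/def2-SVP//B3LYP-D3(BJ)/def2-SVP, in electronic energy in the gas phase, raises the barrier, counted from the separated molecules, by 4.5 kcal/mol. With the basis set exchanged as well, going from B3LYP-D3(BJ)/def2-SVP to ωB97X-D/def2-TZVP//B3LYP-D3(BJ)/def2-SVP, in electronic energy in the gas phase, raises the barrier, counted from the separated molecules, by 8.7 kcal/mol.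

The barriers take the same order of levels. For the optimised structures the calculation finds a barrier of 11.1 kcal/mol in electronic energy above the separated molecules at B3LYP-D3(BJ)/def2-SVP in the gas phase. The second level yields a barrier of 15.6 kcal/mol in electronic energy above the separated molecules at ωB97X-D/def2-SVP//B3LYP-D3(BJ)/def2-SVP in the gas phase. The third level yields a barrier of 19.8 kcal/mol in electronic energy above the separated molecules at ωB97X-D/def2-TZVP//B3LYP-D3(BJ)/def2-SVP in the gas phase.

The reaction energies belong to the same three levels. From diene and dienophile to the cyclohexene there is a reaction energy in electronic energy between the separate, relaxed molecules of the two sides at B3LYP-D3(BJ)/def2-SVP in the gas phase that comes to -47.7 kcal/mol. The second level has a reaction energy in electronic energy between the separate, relaxed molecules of the two sides at ωB97X-D/def2-SVP//B3LYP-D3(BJ)/def2-SVP in the gas phase that comes to -55.1 kcal/mol. The third level has a reaction energy in electronic energy between the separate, relaxed molecules of the two sides at ωB97X-D/def2-TZVP//B3LYP-D3(BJ)/def2-SVP in the gas phase that comes to -46.7 kcal/mol.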